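In `[CH2:8]=[N+:7]=[N-:4].CC(C)O[C:5]1=[CH:2]CCC1>>CC(C)O[C@:5]12CCC[C@H:2]1[CH2:8][N:7]=[N:4]2`, an isopropoxy group sits through its oxygen on the alkene carbon C5, whose partner C2 bears one hydrogen, and both carbons belong to a five-membered ring. The diazo partner `[CH2:8]=[N+:7]=[N-:4]` has an unsubstituted methylene carbon C8 at one end, the central nitrogen N7 next to it and the terminal nitrogen N4 at the other end. As drawn, from left to right, this step is a 1,3-dipolar cycloaddition of a diazo compound to an alkene. Bonds C8-C2 and N4-C5 form, and both C8-N7 and C2-C5 drop to a single bond. The product `CC(C)O[C@:5]12CCC[C@H:2]1[CH2:8][N:7]=[N:4]2` holds two fused five-membered rings, and C5 becomes a quaternary carbon carrying the oxygen.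

The forecaster expected the trisubstituted ring alkene to be somewhat hard for the dipole to approach. Forming the quaternary centre at C5 should also cost something. The forecaster reasoned that the alkoxy group should offset this by closing the frontier orbital gap with the dipole, but that premise is mistaken, since a donor widens the gap that usually matters most for diazomethane, between its HOMO and the alkene's LUMO. The forecaster expected energy to be released because two pi bonds would turn into two sigma bonds, the dipole would lose its charge separation and a stable five-membered ring would form. Fusing the two rings should take back some of that gain, and losing the conjugation of the oxygen lone pair with the double bond should do the same.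

Unless something else is named, an energy here is an electronic energy at ωB97M-V/def2-TZVP on geometries from B3LYP-D3(BJ)/def2-SVP in the gas phase and a barrier is counted from the separated molecules. The calculation finds a 21.1 kcal/mol barrier above the separated molecules, in electronic energy at ωB97M-V/def2-TZVP//B3LYP-D3(BJ)/def2-SVP in the gas phase. Concerning the barrier, the blind forecast of 18.0 kcal/mol for the barrier in electronic energy above the separated molecules at ωB97M-V/def2-TZVP//B3LYP-D3(BJ)/def2-SVP in the gas phase came out 3.1 kcal/mol too low. Zero-point energy brings a 22.7 kcal/mol barrier above the separated molecules, in electronic energy with zero-point energy at ωB97M-V/def2-TZVP//B3LYP-D3(BJ)/def2-SVP in the gas phase. The enthalpy profile has a 21.9 kcal/mol barrier above the separated molecules, in enthalpy at ωB97M-V/def2-TZVP//B3LYP-D3(BJ)/def2-SVP in the gas phase. Free energy comes next, with a 34.3 kcal/mol barrier above the separated molecules, in free energy (harmonic, 1 atm) at ωB97M-V/def2-TZVP//B3LYP-D3(BJ)/def2-SVP in the gas phase. Treating the low modes after Grimme yields a 34.8 kcal/mol barrier above the separated molecules, in free energy (low modes after Grimme, 1 atm) at ωB97M-V/def2-TZVP//B3LYP-D3(BJ)/def2-SVP in the gas phase. The standard state of a free energy for dissolved species is the reference concentration at which each molecule is counted, given either as a pressure or as a molarity. For the molar standard state the harmonic treatment gives a 32.4 kcal/mol barrier above the separated molecules, in free energy (harmonic, 1 M) at ωB97M-V/def2-TZVP//B3LYP-D3(BJ)/def2-SVP in the gas phase. The same state with the Grimme treatment gives a 32.9 kcal/mol barrier above the separated molecules, in free energy (low modes after Grimme, 1 M) at ωB97M-V/def2-TZVP//B3LYP-D3(BJ)/def2-SVP in the gas phase.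

The step ends with a -29.2 kcal/mol reaction energy between the minima at the two ends of the path, in electronic energy at B3LYP-D3(BJ)/def2-SVP in the gas phase. The path closes on a -36.8 kcal/mol reaction energy between the minima at the two ends of the path, in electronic energy at ωB97M-V/def2-TZVP//B3LYP-D3(BJ)/def2-SVP in the gas phase. The calculation also yields a -39.0 kcal/mol reaction energy between the separate, relaxed molecules of the two sides, in electronic energy at ωB97M-V/def2-TZVP//B3LYP-D3(BJ)/def2-SVP in the gas phase. The blind forecast of -31.0 kcal/mol for the reaction energy in electronic energy between the separate, relaxed molecules of the two sides at ωB97M-V/def2-TZVP//B3LYP-D3(BJ)/def2-SVP in the gas phase came out 8.0 kcal/mol too high.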